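How do the bonds change in the step `C[B:6](C)[O:5][CH:7]=[CH2:4].CCOC[CH:8]=[O:1]>>CCOC[C@@H:8]([CH2:4][CH:7]=[O:5])[O:1][B:6](C)C`, where does its transition state lie, and how high is its barrier?

On the left-hand side, B6 carries two methyl groups and is bonded to O5. O5 sits on C7, and C7 is joined by a double bond to the terminal methylene carbon C4. Also on the left-hand side, C8 bears O1 through a double bond, one hydrogen, and a methylene group that leads on to an ethoxy group. As drawn, from left to right, this step is an aldol addition of a boron enolate to an aldehyde over a ring of six in which boron passes from the enolate's oxygen to the aldehyde's. Partner A is `[CH2:4]=[CH:7][O:5][B:6](C)C`, which bears C4, O5, B6 and C7, and partner B is `CCOC[CH:8]=[O:1]`, which bears O1 and C8.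

Reading the two sides against each other, two bonds form, C4-C8 and B6-O1, and one breaks, O5-B6. In the drawing, C4-C7 drops to a single bond, O1-C8 drops to a single bond, and C7-O5 rises to a double bond.

How long are the three bonds at the saddle point? That structure has a single imaginary frequency of 252i cm-1, and its reacting atoms form a ring of six atoms in the chair shape. The optimised geometry has lengths of 2.23 Å for C4-C8 and 1.57 Å for B6-O1 and 1.53 Å for O5-B6 at the transition state. Which motion carries the structure across? C4-C8 makes up 94% of the stretching of the three forming and breaking bonds in the imaginary mode.

The bond orders are of Wiberg's kind, in the IAO basis and the charges are IAO charges, at B3LYP-D3(BJ)/def2-SVP. How far has each bond come on that measure? C4-C8 has made 34% of its change in bond order at the transition state, B6-O1 has made 55% of its change in bond order, and O5-B6 has made 33% of its change in bond order. At the transition state, O5-B6 is less advanced than B6-O1. Where does this place the saddle point between the two ends? The three forming and breaking bonds have made 41% of their change in bond order on average at the transition state, and the saddle point is central.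

Which partner gives electrons on the way there? Partner B has given up 0.10 e of charge at the transition state, and partner A has taken up 0.10 e of charge at the transition state.

Now the energies. Unless something else is named, an energy here is an electronic energy at ωB97M-V/def2-TZVP on geometries from B3LYP-D3(BJ)/def2-SVP in the gas phase and a barrier is counted from the complex of the two partners. What does it cost to bend each partner into shape? The electronic distortion energy of partner A at B3LYP-D3(BJ)/def2-SVP in the gas phase, 40.4 kcal/mol, is larger than that of partner B, 11.6 kcal/mol. And the contact between the two bent partners? Here the calculation gives an electronic interaction energy of -52.3 kcal/mol between the two distorted partners at the transition state at B3LYP-D3(BJ)/def2-SVP in the gas phase.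

How high is the barrier, then? The computed climb comes to a barrier of 9.2 kcal/mol in electronic energy above the complex of the two partners at ωB97M-V/def2-TZVP//B3LYP-D3(BJ)/def2-SVP in the gas phase. Where does the step end? It ends with a reaction energy of -24.6 kcal/mol in electronic energy between the minima at the two ends of the path at ωB97M-V/def2-TZVP//B3LYP-D3(BJ)/def2-SVP in the gas phase.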